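Let us take the bonds in `O=[C:4]=[C:1](F)F.CCC[C:3]#[C:8]C(F)(F)F>>CCC[C:3]1=[C:8](C(F)(F)F)[C:4](=O)[C:1]1(F)F` one by one: C1-C3 forms and C4-C8 forms. C1-C4 drops to a single bond, and C8-C3, drawn triple on the left, stands double on the right. In `O=[C:4]=[C:1](F)F`, C1 carries two fluorines and C4 carries the oxygen. In `CCC[C:3]#[C:8]C(F)(F)F`, C3 carries the propyl group and C8 carries the trifluoromethyl group. The product holds a four-membered ring. The step drawn here, read from left to right, is a [2+2] cycloaddition of a ketene with an alkyne to a cyclobutenone.

So what do we write on the board as the barrier? How high is it, from which zero do we count it, what becomes of it at other levels on the same geometries, and what happens once a continuum surrounds the molecules?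

We begin by fixing the convention: unless the sentence names something else, read every energy as electronic energy at ωB97M-V/def2-TZVP on geometries from B3LYP-D3(BJ)/def2-SVP in the gas phase and every barrier as measured from the separated molecules. For this saddle point we then have a barrier that comes to 7.7 kcal/mol above the separated molecules, in electronic energy at ωB97M-V/def2-TZVP//B3LYP-D3(BJ)/def2-SVP in the gas phase.

Now the zero. The two partners can stand apart, or they can sit together in a complex. How far apart do those two zeros lie? Counted from the complex of the two partners the barrier in electronic energy at B3LYP-D3(BJ)/def2-SVP in the gas phase is 6.4 kcal/mol higher than counted from the separated molecules. The depth of the complex is no sharp number here: in a double-zeta basis close partners borrow each other's basis functions, and that lowers both the complex and the transition state by a few kcal/mol against the separated molecules. Let us go back to the complex, the minimum at the reactant end of the path, and treat it as a starting point of its own. From that minimum, the climb is a barrier that comes to 11.6 kcal/mol above the complex of the two partners, in electronic energy at ωB97M-V/def2-TZVP//B3LYP-D3(BJ)/def2-SVP in the gas phase.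

Next we hold the geometries still and change the method and the basis. On the geometries optimised at B3LYP-D3(BJ)/def2-SVP, the saddle point's and those of the minima on both sides, the barrier in electronic energy above the separated molecules in the gas phase comes to 2.0 kcal/mol at B3LYP-D3(BJ)/def2-SVP, 5.6 kcal/mol at B3LYP-D3(BJ)/def2-TZVP, 7.7 kcal/mol at ωB97X-D/6-311+G(d,p), 9.0 kcal/mol at ωB97X-D/def2-TZVP and 7.7 kcal/mol at ωB97M-V/def2-TZVP. Let us take the shifts one at a time. Here, with B3LYP-D3(BJ)/def2-SVP as the reference, B3LYP-D3(BJ)/def2-TZVP//B3LYP-D3(BJ)/def2-SVP gives a barrier, counted from the separated molecules, that is 3.6 kcal/mol higher, in electronic energy in the gas phase. Then, with B3LYP-D3(BJ)/def2-SVP as the reference, ωB97X-D/6-311+G(d,p)//B3LYP-D3(BJ)/def2-SVP gives a barrier, counted from the separated molecules, that is 5.7 kcal/mol higher, in electronic energy in the gas phase. And for the last of them, with B3LYP-D3(BJ)/def2-SVP as the reference, ωB97X-D/def2-TZVP//B3LYP-D3(BJ)/def2-SVP gives a barrier, counted from the separated molecules, that is 7.0 kcal/mol higher, in electronic energy in the gas phase.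

Now we wrap the molecules in a continuum, with two solvents and two models for each. Taking the first solvent, the barrier, counted from the separated molecules, falls by 1.1 kcal/mol on the way from the gas phase into a conductor-like polarizable continuum model of acetonitrile, at B3LYP-D3(BJ)/def2-SVP, in electronic energy. Its second model has it that the barrier, counted from the separated molecules, falls by 1.5 kcal/mol on the way from the gas phase into the SMD (solvation model based on density) continuum model of acetonitrile, at B3LYP-D3(BJ)/def2-SVP, in electronic energy. For the other solvent, the barrier, counted from the separated molecules, moves by 0.5 kcal/mol on the way from the gas phase into a conductor-like polarizable continuum model of toluene, at B3LYP-D3(BJ)/def2-SVP, in electronic energy: the two values count as about the same. Its second model has it that the barrier, counted from the separated molecules, moves by 0.4 kcal/mol on the way from the gas phase into the SMD (solvation model based on density) continuum model of toluene, at B3LYP-D3(BJ)/def2-SVP, in electronic energy: the two values count as about the same.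

Where does the step lead? The calculation gives a -69.4 kcal/mol reaction energy between the minima at the two ends of the path, in electronic energy at B3LYP-D3(BJ)/def2-SVP in the gas phase. Our path shows a -70.9 kcal/mol reaction energy between the minima at the two ends of the path, in electronic energy at ωB97M-V/def2-TZVP//B3LYP-D3(BJ)/def2-SVP in the gas phase.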